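`[BH3-:4][NH3+:8].CCC[C:9](COC)=[O:7]>>[BH2:4][NH2:8].CCC[C@@H:9](COC)[OH:7]`

`[BH3-:4][NH3+:8].COC[C:9](c1ccncc1)=[O:7]>>[BH2:4][NH2:8].COC[C@@H:9](c1ccncc1)[OH:7]`

One class holds both reactions shown: taken from left to right as drawn, either one is a transfer of two hydrogens from an amine borane to a carbonyl group.

In both members the amine borane is the same molecule, with H4 on B4 and H8 on N8, and the other left-hand molecule is a ketone with C9 double-bonded to O7 and a methoxymethyl group on C9. On the left-hand side of the propyl member, the amine borane stands beside the ketone that has a propyl group as the second substituent on C9; on the left-hand side of the 4-pyridyl member, it stands beside the ketone that has a 4-pyridyl group there. The right-hand side of each reaction holds two molecules: the secondary alcohol derived from that ketone, and a neutral boron-nitrogen molecule with two hydrogens each on B4 and N8. The formal charges drawn on B4 and N8 on the left are absent on the right. Two bonds form, H8-O7 and H4-C9. Two bonds break, H8-N8 and B4-H4. C9-O7 drops to a single bond. The one changed group is a straight chain of three carbons in the propyl member and a six-membered ring with one nitrogen in the 4-pyridyl member. On both sides of each reaction, this group sits directly on C9, an atom whose bonds change. The ring nitrogen stands further off, across the ring from the carbon bonded to C9.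

What is compared throughout is the reaction energy at B3LYP-D3(BJ)/def2-SVP in the gas phase; lower means more negative or less positive, and a lower member is named only where the two differ by more than 1.0 kcal/mol; one definition serves both members: right-hand side less left-hand side, taken between the separate, relaxed molecules of the two sides; the structures of reactants and products were optimised once, at B3LYP-D3(BJ)/def2-SVP, and their harmonic frequencies come from that level too; in the zero-point-corrected energy each molecule's electronic energy is raised by the zero-point energy of its harmonic vibrations.

The reaction energies in electronic energy are -20.8 kcal/mol (the propyl member) and -21.5 kcal/mol (the 4-pyridyl member); the two differ by 0.7 kcal/mol: too close to call.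

In the zero-point-corrected energy the propyl member shows a reaction energy of -18.9 kcal/mol, the 4-pyridyl member one of -20.3 kcal/mol; the two differ by 1.4 kcal/mol, with the 4-pyridyl member the lower.

Run the 4-pyridyl member's reaction forwards and the propyl member's backwards, on paper: the energy of that exchange is the 4-pyridyl member's reaction energy less the propyl member's.

On going from electronic energy to the zero-point-corrected energy the reaction energy of the propyl member shifts by +1.9 kcal/mol, the one of the 4-pyridyl member by +1.2 kcal/mol; the difference reads -0.7 kcal/mol in electronic energy and -1.4 kcal/mol in the zero-point-corrected energy and so changes by 0.7 kcal/mol.

Within the class (275 counted pairs from 255 reactions), a pair's difference changes by a median of 0.2 kcal/mol, against 1.6 kcal/mol for a reaction energy alone, both as sizes; in eight pairs out of ten the change is 0.4 kcal/mol or less; for the 200 pairs that can be ranked in electronic energy, the ranking in the zero-point-corrected energy is the same in 188, reversed in none and too close to call in 12; this pair is one of the pairs counted for the class.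

On a further pair from this class, the difference in electronic energy serves as the estimate in the zero-point-corrected energy, to within 0.4 kcal/mol eight times out of ten; in 188 of the 200 ranked pairs the lower member stays the same; for a single reaction energy the median shift is 1.6 kcal/mol: at least twice a difference's 0.2 kcal/mol; what is measured is the change of the kind of energy, not the error of the harmonic treatment.

Carried over unchanged, this pair's difference would be off by 0.7 kcal/mol, outside the 0.4 kcal/mol allowed; no ranking can be given in electronic energy; in the zero-point-corrected energy the 4-pyridyl member is the lower.

How often such an estimate holds was counted on some computed cases of the class; for further cases it may hold less often.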